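Which bonds between the labelled atoms have to be made and broken in `CC/[CH:7]=[N+:5](/C)[CH2-:3].CO[C:8]#[CH:4]>>CC[C@@H:7]1[N:5](C)[CH2:3][C:8](OC)=[CH:4]1`?

As drawn, from left to right, this step is a 1,3-dipolar cycloaddition of an azomethine ylide to an alkyne.

Which bonds are new on the product side? Two bonds form, C7-C4 and C3-C8, and each joins an end of the ylide to an end of the alkyne.

Which bonds are gone? None is lost outright. C7-N5 drops to a single bond, and C4-C8, triple in the alkyne, is a double bond in the product.

What are the two molecules on the left? The ylide `[CH2-:3]/[N+:5](C)=[CH:7]\CC` is an open chain of three heavy atoms, C3, N5 and C7, with a formal negative charge on the methylene carbon C3 and a formal positive charge on N5, which also bears a methyl group. An ethyl group sits on C7, drawn cis to C3 across the C7-N5 double bond. The alkyne `[CH:4]#[C:8]OC` carries a methoxy group on C8 and a hydrogen on C4.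

What is the molecule on the right? The product `CC[C@H:7]1[CH:4]=[C:8](OC)[CH2:3][N:5]1C` is a single neutral molecule with a ring of five atoms, in the order C7, N5, C3, C8, C4. The formal charges of the ylide are gone. C7 is now a stereocentre, drawn with one configuration.

A reaction energy here is the product side's energy less the reactant side's, taken between the separate, relaxed molecules of the two sides; energies, geometries and harmonic frequencies alike come from B3LYP-D3(BJ)/def2-SVP, gas phase; in this class two molecules become one. This step's reaction energy: -94.4 kcal/mol in electronic energy, -88.6 kcal/mol with zero-point energy; the correction is +5.8 kcal/mol. Every vibration keeps some energy even at absolute zero, its zero-point energy; where two molecules join, part of their translation and rotation turns into new vibrations, which add to the product side's zero-point energy. Whatever the class, over 22,029 computed steps in which two molecules become one, the largest with 28 non-hydrogen atoms, around a median of +4.5 kcal/mol, four in five of the corrections lie from +3.4 kcal/mol to +5.6 kcal/mol; a step of an unknown class can go by this: add 4.5 kcal/mol to its electronic reaction energy, give or take 1.1 kcal/mol. That margin comes from the classes counted, most of them cycloadditions, and holds less often outside them. Counting this class alone, 482 steps give a median correction of +4.8 kcal/mol, four in five between +4.2 kcal/mol and +5.8 kcal/mol; the step told here stands at the upper end of that range. To estimate the reaction energy with zero-point energy of a further step of this class, add 4.8 kcal/mol to its electronic reaction energy and allow 1.0 kcal/mol, that range's farthest reach from its median; what the margin covers is the correction's spread, not the error of a reaction energy. Worked on this step, the rule by the count of molecules gives -89.9 kcal/mol; computed: -88.6 kcal/mol; 1.3 kcal/mol apart, outside the count's margin of 1.1 kcal/mol. By the class's rule the estimate is -94.4 kcal/mol plus 4.8 kcal/mol, or -89.6 kcal/mol: a gap of 1.0 kcal/mol to the computed -88.6 kcal/mol, inside that rule's margin of 1.0 kcal/mol; here the class's rule comes nearer.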